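Look at the bonds in `C[C@@:3]1(c2ncco2)[CH2:9][C:6](=O)[O:7]1>>C[C:3](c1ncco1)=[O:7].O=[C:6]=[CH2:9]`: C9-C3 and O7-C6 have to break, and C9-C6 and C3-O7 each rise to a double bond. One molecule goes in and two come out. The starting material, `C[C@@:3]1(c2ncco2)[CH2:9][C:6](=O)[O:7]1`, is a four-membered lactone, and its ring holds C3, C9, C6 and O7 as drawn. C3 is a quaternary carbon. It carries a methyl group and an oxazole ring, joined through the oxazole carbon that lies between nitrogen and oxygen, and it closes the lactone through C9 on one side and O7 on the other. C9 is a plain methylene group between C3 and C6. C6 is the lactone carbonyl carbon, with its carbonyl oxygen outside the ring.

Now cut the ring. C9-C3 and O7-C6 lie opposite each other, so breaking both leaves two fragments: C3 with O7, and C6 with C9. On the first fragment, C3-O7 rises to a double bond, and that gives the ketone `C[C:3](=[O:7])c1ncco1`, with the methyl group and the oxazole ring still on C3. On the second, C9-C6 rises to a double bond, and C6 keeps its carbonyl oxygen, which gives ketene, `C=C=O`. C3 is drawn with defined stereochemistry in the lactone; as a ketone carbon it carries none. Nothing changes inside the oxazole ring as drawn. No two atoms that were apart become bonded, since every bond that changes already belongs to the four-membered ring. Read backwards, the equation joins a ketone and a ketene across their double bonds. How high is the barrier to this ring cleavage?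

Each number in a solvent rests on single points at the gas-phase geometries, in electronic energy at B3LYP-D3(BJ)/def2-SVP, and is set against the gas phase; the barrier is counted from the minimum at the reactant end of the path; up to 0.5 kcal/mol counts as about the same. For this cleavage the calculation finds a barrier of 48.7 kcal/mol in the gas phase. The step in question is the ring cleavage in which C9-C3 and O7-C6 break. In acetonitrile the conductor-like model leaves the barrier unchanged to the tenth of a kcal/mol and SMD raises it by 0.6 kcal/mol: the first counts as about the same as in the gas phase. In toluene the conductor-like model leaves the barrier unchanged to the tenth of a kcal/mol and SMD raises it by 0.6 kcal/mol: the first counts as about the same as in the gas phase. In the conductor-like model the barrier comes out about the same in acetonitrile and in toluene: 0.0 kcal/mol apart. Charges are IAO charges. The labelled atoms are C3, C9, C6 and O7, the ring atoms of the lactone as drawn; C9-C3 and O7-C6 break at them, and C9-C6 and C3-O7 each rise to a double bond. At the transition state the labelled atoms bear 0.16 e more charge, signs aside, than at the reactant end of the path. In every 100 steps computed alike whose labelled atoms bear over 0.10 e more charge, signs aside, at the transition state, acetonitrile in the conductor-like model lowers the barrier in 62, raises it in 17 and leaves it about the same in 21: this step belongs to the 21 with about the same barrier; in SMD acetonitrile raises this step's barrier. On the same geometries the more reliable ωB97M-V/def2-TZVP gives this step a gas-phase barrier of 56.9 kcal/mol.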